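What ring of reacting atoms stands at the saddle point of `C=C[CH:9]=C.C[C:4](=O)[NH2:6]>>C=C[C:9](=C)[C:4](C)=O.[NH3:6]`?

A carbon-carbon bond forms, a hydrogen-nitrogen bond forms, a carbon-hydrogen bond breaks and a carbon-nitrogen bond breaks: this step and the other members of its class, steps that start from two molecules, taken from a public data set and computed anew, share this pattern of bonds. The sorting looks at the changing bonds and at which of them share an atom, at nothing beyond in the molecules; the members hold up to 10 non-hydrogen atoms.

Four atoms make up that ring, in the order C9, H9, N6, C4, and each neighbouring pair is one of the changing bonds, with C4 and C9 closing it.

Which molecules bring these atoms? One is buta-1,3-diene, `C=C[CH:9]=C`, a chain of four carbons with two carbon-carbon double bonds. C9 is an inner carbon of that chain: it carries H9, a double bond to a terminal methylene carbon and a single bond to the other inner carbon. The second molecule is acetamide, `C[C:4](=O)[NH2:6]`. C4 is its carbonyl carbon, carrying a methyl group, a double bond to oxygen and N6, an amino nitrogen with two hydrogens.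

Which bonds change? On the diene, C9-H9 breaks. On the amide, C4-N6 breaks. C4-C9 forms between the two carbons, and N6-H9 forms between the amide's nitrogen and the hydrogen from the diene.

What is new in the products? In `C=C[C:9](=C)[C:4](C)=O`, a ketone, the new bond is C4-C9: C9 now bears C4 where it bore H9, and C4 bears C9 where it bore N6. The second product, `[NH3:6]`, is ammonia, with N6 bearing three hydrogens, the former H9 among them.

The two barriers told here count from the separated molecules; in this class two molecules meet at the saddle point; all at B3LYP-D3(BJ)/def2-SVP, geometries and harmonic frequencies too, as ideal gases at 298.15 K and 1 atm each. To reach a free energy of activation the electronic barrier is corrected for zero-point energy, for thermal enthalpy and, through minus the temperature times its change, for entropy. This step's barrier is 71.0 kcal/mol in electronic energy and 81.2 kcal/mol in free energy: a correction of +10.2 kcal/mol. Taken alone the entropy term amounts to +12.7 kcal/mol; joining two freely moving molecules into one unit at the saddle point trades translation and rotation for vibration. 130 steps of the class are counted: their median correction is +9.7 kcal/mol, and four of five run from +8.3 kcal/mol to +11.2 kcal/mol; this step's correction lies inside that range. Adding 9.7 kcal/mol to the electronic barrier of each of these steps gave the one in free energy to within 1.5 kcal/mol in at least four cases in five: the margin to keep. Checked on this step itself: 80.7 kcal/mol from the rule, 81.2 kcal/mol from the calculation, a distance of 0.5 kcal/mol, inside the margin.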